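`C[C:3]#[N+:7][N-:5]/[CH:10]=[C:6](/C1CCCC1)[CH3:8]`

A methyl group sits on C3, the nitrile carbon of the reactant, and a cyclopentyl ring sits on C6, next to the methyl carbon C8. The step as drawn is `C[C:3]#[N+:7][N-:5]/[CH:10]=[C:6](/C1CCCC1)[CH3:8]>>C/[CH:3]=[N:7]/[N:5]=[CH:10]\[C:6](C1CCCC1)=[CH2:8]`.

The step drawn here, read from left to right, is a [1,6] shift of hydrogen from a methyl group, cis to the dipole on the far carbon of the vinyl group, to the nitrile carbon of an N-vinyl nitrile imine, giving an azine. This shift is one of two rival steps of this nitrile imine, and this calculation does not show it to beat the other, ring closure to a 4H-pyrazole.

What are the two molecules? The reactant, `C[C:3]#[N+:7][N-:5]/[CH:10]=[C:6](\[CH3:8])C1CCCC1`, has a positive formal charge on N7 and a negative one on N5, with C3 triple-bonded to N7 and C10 of the vinyl group bonded to N5. The product, `C=C(/C=N\N=C\C)C1CCCC1`, is the azine, with no formal charge on any atom.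

Which bonds to hydrogen change? H8 is bonded to C8 on the reactant side and to C3 on the product side: H8-C8 breaks and H8-C3 forms.

What happens to the bonds between C3 and C8? N7-C3, triple on the reactant side, is double on the product side. C10-N5 rises to a double bond, C6-C10 drops to a single bond, and C8-C6 rises to a double bond.

What sits at the two carbons that exchange H8 on the product side? C3 carries the former H8 and its methyl group, and C8 is a methylene end with two remaining hydrogens.

Energies, geometries and harmonic frequencies alike come from B3LYP-D3(BJ)/def2-SVP, gas phase; throughout this class one molecule becomes another; for both reaction energies the reactant side's energy is taken off the product side's: a difference between the reactant and the product, each at its lowest located minimum.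

This step's reaction energy is -17.6 kcal/mol in electronic energy and -16.8 kcal/mol with zero-point energy: a correction of +0.8 kcal/mol.

Every vibration keeps some energy even at absolute zero, its zero-point energy, and the correction is the change of that energy; the number of molecules stays the same, so no free motion is traded for vibration: the correction comes from vibrations that have grown stiffer or softer.

Leaving the class aside and counting all 17,607 computed steps in which one molecule becomes another, none larger than 26 non-hydrogen atoms, the median correction is 0.0 kcal/mol, four in five from -0.9 kcal/mol to +1.9 kcal/mol; for any such step of a class not counted here the rule by the count of molecules lets the electronic reaction energy stand as the estimate; margin 1.9 kcal/mol.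

In this class by itself 99 steps are counted: a median correction of +0.7 kcal/mol, with four in five from +0.3 kcal/mol to +1.0 kcal/mol; this step's own correction lies inside that range.

For a further step of the class: add 0.7 kcal/mol to its electronic reaction energy to obtain the one with zero-point energy; margin 0.4 kcal/mol, that range's farthest reach from its median, which covers at least four in five of the counted steps; what the margin covers is the correction's spread, not the error of a reaction energy; a class whose margin is over half of its median (0.4 kcal/mol on 0.7 kcal/mol) settles the correction's sign in four cases of five and leaves its size between +0.3 kcal/mol and +1.0 kcal/mol: the sign carries over, the amount does not.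

On this step the rule by the count of molecules adds nothing: -17.6 kcal/mol against -16.8 kcal/mol computed, 0.8 kcal/mol apart, inside the count's margin of 1.9 kcal/mol.

With the class known, -17.6 kcal/mol plus 0.7 kcal/mol comes to -16.9 kcal/mol, which leaves 0.1 kcal/mol to the computed -16.8 kcal/mol, inside the class's margin of 0.4 kcal/mol; here the class's rule comes nearer.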